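Start with what sits on the reacting atoms. In `C/[N+:9]([CH2-:5])=[CH:1]\C#N` the positively charged N9 carries a methyl group and stands between two carbons: C5 is a bare methylene end with the formal negative charge, and C1 bears a cyano group. In `O=C(C(F)(F)F)[CH:2]=[CH2:6]` C6 is the unsubstituted end of the alkene, and C2 is joined to a carbonyl group that carries a trifluoromethyl group. Two new bonds are needed, C1-C2 forms and C5-C6 forms, and the result is the five-membered ring of `CN1CC[C@@H](C(=O)C(F)(F)F)[C@H]1C#N`, with the cyano and trifluoroacetyl groups on neighbouring carbons. The saddle point treated is the endo one, with the ketone's carbonyl group s-cis to the C2-C6 double bond.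

The forecaster reasoned that the cyano group and the nitrogen steady the ylide, so that some climb should remain. It thought that the strongly electron-pulling ketone would keep that climb low. For the overall energy the forecaster argued that two pi bonds would be traded for two sigma bonds in an easy ring, and that the delocalisation of both partners would be given up. The forecaster concluded that plenty of energy should be released.

A convention is needed before any value: unless something else is named, an energy here is an electronic energy at ωB97M-V/def2-TZVP on geometries from B3LYP-D3(BJ)/def2-SVP in the gas phase, and a barrier is counted from the separated molecules. For this approach the calculation finds a barrier in electronic energy above the separated molecules at ωB97M-V/def2-TZVP//B3LYP-D3(BJ)/def2-SVP in the gas phase that comes to -7.6 kcal/mol. On the height of the saddle point, the blind forecast of 7.0 kcal/mol for the barrier in electronic energy above the separated molecules at ωB97M-V/def2-TZVP//B3LYP-D3(BJ)/def2-SVP in the gas phase was 14.6 kcal/mol too high. The blind forecast of -44.0 kcal/mol for the reaction energy in electronic energy between the separate, relaxed molecules of the two sides at ωB97M-V/def2-TZVP//B3LYP-D3(BJ)/def2-SVP in the gas phase was 18.5 kcal/mol too high.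

Now the same saddle point in other kinds of energy. With the vibrations counted in, going from electronic energy to electronic energy with zero-point energy at B3LYP-D3(BJ)/def2-SVP in the gas phase raises the barrier, counted from the separated molecules, by 1.6 kcal/mol. The next quantity is a barrier in enthalpy above the separated molecules at ωB97M-V/def2-TZVP//B3LYP-D3(BJ)/def2-SVP in the gas phase that comes to -6.6 kcal/mol. Then comes a barrier in free energy (harmonic, 1 atm) above the separated molecules at ωB97M-V/def2-TZVP//B3LYP-D3(BJ)/def2-SVP in the gas phase that comes to 7.4 kcal/mol. Treating the soft vibrations differently gives a barrier in free energy (low modes after Grimme, 1 atm) above the separated molecules at ωB97M-V/def2-TZVP//B3LYP-D3(BJ)/def2-SVP in the gas phase that comes to 8.0 kcal/mol. The standard state of a free energy for dissolved species is a fixed reference concentration of each species, one mole per litre, in place of a reference gas pressure. On that footing the optimised structures yield a barrier in free energy (harmonic, 1 M) above the separated molecules at ωB97M-V/def2-TZVP//B3LYP-D3(BJ)/def2-SVP in the gas phase that comes to 5.5 kcal/mol.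

Last, the method is varied on unchanged geometries: the barrier in electronic energy above the separated molecules in the gas phase, always with the saddle point and the minima on both sides as optimised at B3LYP-D3(BJ)/def2-SVP, comes to -12.6 kcal/mol at B3LYP-D3(BJ)/def2-SVP, -9.4 kcal/mol at M06-2X/6-311+G(d,p), -10.7 kcal/mol at M06-2X/6-31G(d) and -7.6 kcal/mol at ωB97M-V/def2-TZVP.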